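Two bonds have to be made in `COC(=O)[N:8]=[N+:7]=[N-:4].COC(=O)C[C:9]#[CH:5]>>COC(=O)C[c:9]1[n:4][n:7][n:8](C(=O)OC)[cH:5]1`: N8-C5 and N4-C9. Nothing is drawn as cut outright. The end nitrogen of the azide, N4, goes onto C9. The nitrogen that carries the methoxycarbonyl group, N8, goes onto C5, the alkyne carbon that bears the hydrogen. The product, `COC(=O)Cc1cn(C(=O)OC)nn1`, has a five-membered ring, with the ester still sitting on a ring nitrogen.

Now the one change. The azide is `COC(=O)N=[N+]=[N-]` in both members. The alkyne partner is `[CH:5]#[C:9]CC(=O)OC` in one member and `[CH:5]#[C:9]C(F)F` in the other. The (methoxycarbonyl)methyl member has a methylene carrying an ester on C9, and the difluoromethyl member has a carbon with two fluorines and one hydrogen there. Either way the group sits directly on an atom that gains a bond.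

That leaves some plain questions. What does swapping the group do to the height of the barrier? Does the swap touch N4-C9, the bond made at the carbon carrying the group, or N8-C5, the bond made at the carbon with the hydrogen? And what happens to the charges on the two alkyne carbons?

For the energies, here the level is ωB97M-V/def2-TZVP//B3LYP-D3(BJ)/def2-SVP in the gas phase, energies are told in electronic energy and a barrier is measured from the separated molecules, save where something else is named. As for the barrier, the calculation says that from the (methoxycarbonyl)methyl member to the difluoromethyl member the barrier in electronic energy above the separated molecules at ωB97M-V/def2-TZVP//B3LYP-D3(BJ)/def2-SVP in the gas phase goes down by 1.4 kcal/mol, from 20.7 kcal/mol to 19.3 kcal/mol.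

Next come the transition states, one member at a time. For the bonds and charges, the bond orders are of Wiberg's kind, in the IAO basis and the charges are IAO charges, at B3LYP-D3(BJ)/def2-SVP. The group stands on C9. The next bond to ask about is N4-C9, with N8-C5 set beside it. Has either bond got in front of the other in either member? At the transition state of the (methoxycarbonyl)methyl member, N4-C9 and N8-C5 are about equally far along. Turning to the fluorinated partner, N8-C5 and N4-C9 are about equally far along at the transition state of the difluoromethyl member.

Where on the path does that point lie? The transition state is early in both members. Set side by side, the two members are about the same in the mean share of their change in bond order that the two forming bonds have made, the charge on N8, the charge on N4 and the synchronicity, all at the transition state.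

The two alkyne carbons are the next thing to read. At the carbon that carries the group, the charge on C9 at the transition state of the difluoromethyl member, -0.09 e, is more negative than that at the transition state of the (methoxycarbonyl)methyl member, -0.04 e. At the carbon with the hydrogen, the charge on C5 at the transition state of the (methoxycarbonyl)methyl member, -0.16 e, is more negative than that at the transition state of the difluoromethyl member, -0.12 e.

Where does each step end, once the ring is closed? The ester-bearing alkyne arrives at a reaction energy of -69.8 kcal/mol in electronic energy between the separate, relaxed molecules of the two sides at ωB97M-V/def2-TZVP//B3LYP-D3(BJ)/def2-SVP in the gas phase for the (methoxycarbonyl)methyl member. The fluorinated alkyne comes to a reaction energy of -70.8 kcal/mol in electronic energy between the separate, relaxed molecules of the two sides at ωB97M-V/def2-TZVP//B3LYP-D3(BJ)/def2-SVP in the gas phase for the difluoromethyl member.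

How far does the barrier comparison hang on the method? Taken with the method used for the geometries, the barrier in electronic energy above the separated molecules at B3LYP-D3(BJ)/def2-SVP in the gas phase for the (methoxycarbonyl)methyl member, 13.9 kcal/mol, is higher than that for the difluoromethyl member, 12.7 kcal/mol.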